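Let us begin with what the board shows, and here is the methyl reaction as drawn: `C/[CH:8]=[CH:6]/[CH:1]=[CH2:9].O=[N+]([O-])/[CH:5]=[CH:7]/C(F)(F)F>>C[C@@H:8]1[CH:6]=[CH:1][CH2:9][C@@H:7](C(F)(F)F)[C@@H:5]1[N+](=O)[O-]`. The dienophile `O=[N+]([O-])/[CH:5]=[CH:7]/C(F)(F)F` carries a nitro group on C5 and a trifluoromethyl group on C7. The diene `C/[CH:8]=[CH:6]/[CH:1]=[CH2:9]` ends in a methylene at C9, and at its other end stands C8, which bears the methyl group. In the second reaction the same dienophile meets the diene `FC(F)(F)/[CH:8]=[CH:6]/[CH:1]=[CH2:9]`, where a trifluoromethyl group stands on C8 in place of the methyl group. That is the one change we have made, and it sits directly on an atom that gains a bond. In both reactions C8-C5 forms and C9-C7 forms. Along the way C1-C6 rises to a double bond, while C9-C1, C6-C8 and C7-C5 drop to single bonds.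

What would we anticipate from the structures alone? One would expect the group on C8 to matter through the diene's filled orbital. The forecaster reasoned that a methyl group would push that orbital up. It expected a trifluoromethyl group to pull density out of the diene and to widen the gap to the dienophile's empty orbital. The forecaster concluded that the methyl member would have the lower barrier and guessed a size for the gap.

Unless something else is named, barriers are counted from the separated molecules and given in electronic energy, in the gas phase, at ωB97M-V/def2-TZVP//B3LYP-D3(BJ)/def2-SVP. On the direction of the change: the blind forecast that the methyl member would have the lower barrier holds: the barrier in electronic energy above the separated molecules at ωB97M-V/def2-TZVP//B3LYP-D3(BJ)/def2-SVP in the gas phase for the methyl member, 9.9 kcal/mol, is lower than that for the trifluoromethyl member, 14.1 kcal/mol. The blind forecast of 5.0 kcal/mol for the gap by which the methyl member would lie below the other, both barriers taken in electronic energy above the separated molecules at ωB97M-V/def2-TZVP//B3LYP-D3(BJ)/def2-SVP in the gas phase, came out 0.8 kcal/mol too large, which counts as a hit. The barrier in electronic energy above the separated molecules at ωB97M-V/def2-TZVP//B3LYP-D3(BJ)/def2-SVP in the gas phase of the trifluoromethyl member lies 4.2 kcal/mol above that of the methyl member.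

Now we look at each member's transition state. The bond orders are of Wiberg's kind, in the IAO basis and the charges are IAO charges, at B3LYP-D3(BJ)/def2-SVP. The transition state is early in both members. The bond we ask about next is C8-C5, the one that starts from the carbon we changed. C8-C5 at the transition state of the trifluoromethyl member, 2.37 Å, is shorter than that bond at the transition state of the methyl member, 2.46 Å. We then set the two forming bonds beside each other inside each structure: C8-C5 at the transition state of the methyl member, 2.46 Å, is longer than C9-C7, 2.17 Å, and C8-C5 at the transition state of the trifluoromethyl member, 2.37 Å, is longer than C9-C7, 2.18 Å. Turning to the methylene end of the diene, the two members are about the same in the C9-C7 distance, the charge on C9 and the charge on C7, all at the transition state.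

Back on the carbon we changed, the charge on C8 at the transition state of the methyl member, -0.07 e, is more positive than that at the transition state of the trifluoromethyl member, -0.17 e. Its partner C5 shows -0.11 e on C5 at the transition state of the methyl member and -0.09 e on C5 at the transition state of the trifluoromethyl member.

We can also follow the step to where it ends: the reaction energy in electronic energy between the separate, relaxed molecules of the two sides at ωB97M-V/def2-TZVP//B3LYP-D3(BJ)/def2-SVP in the gas phase for the methyl member, -51.6 kcal/mol, is lower than that for the trifluoromethyl member, -49.5 kcal/mol. At the geometry's own level, the barrier in electronic energy above the separated molecules at B3LYP-D3(BJ)/def2-SVP in the gas phase for the methyl member, 2.0 kcal/mol, is lower than that for the trifluoromethyl member, 5.5 kcal/mol.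

Does the C8-C5 distance at the transition state go along with the barrier here?

In this pair the lower barrier in electronic energy above the separated molecules at ωB97M-V/def2-TZVP//B3LYP-D3(BJ)/def2-SVP in the gas phase goes with the longer C8-C5 distance at the transition state.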